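`CC(C)(C)[C@@H:5]1[C:6](=O)[CH:2]=[C:4]1Cl>>CC(C)(C)/[CH:5]=[C:4](/Cl)[CH:2]=[C:6]=O`

`C[Si](C)(C)[C@@H:5]1[C:6](=O)[CH:2]=[C:4]1Cl>>C[Si](C)(C)/[CH:5]=[C:4](/Cl)[CH:2]=[C:6]=O`

Read from left to right, both reactions drawn here are of one class: each is an electrocyclic ring opening of a cyclobutenone to a vinylketene.

The single change between the two structures is the group on C5: a tert-butyl group in the tert-butyl member, a trimethylsilyl group in the trimethylsilyl member. This group is joined to C5 through a carbon atom in the tert-butyl member and through a silicon atom in the trimethylsilyl member, and three methyl groups stand on that atom in each case. The rest of the two reactants is identical. Each reactant is a cyclobutenone, a four-membered carbon ring with a ketone and a ring double bond. The ring runs through C5, C6, C2 and C4: C6 carries the carbonyl oxygen, C2 carries one hydrogen, C4 carries the chlorine, and C5 is a stereocentre with one hydrogen and the varied group. In both reactions C6-C5 breaks and the ring opens; no new pair of atoms is joined. C6-C2 rises to a double bond, C4-C5 rises to a double bond, and C2-C4 drops to a single bond. The varied group stands directly on C5, an atom of the breaking bond. Each product is an open-chain vinylketene, with the chlorine on C4, the ketene oxygen on C6, and the varied group on the alkene carbon C5.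

Which barrier is the lower is said only for gaps over 1.0 kcal/mol; the two barriers have the same kind of zero: the reactant at its lowest located minimum; the kind of energy and the medium stay the same throughout: electronic energy, in the gas phase; both levels use one set of geometries, optimised at B3LYP-D3(BJ)/def2-SVP.

The tert-butyl member's barrier stands at 28.7 kcal/mol and the trimethylsilyl member's at 21.1 kcal/mol at B3LYP/def2-SVP, a gap of 7.6 kcal/mol with the trimethylsilyl member as the lower.

At B3LYP-D3(BJ)/def2-SVP one finds a barrier of 28.5 kcal/mol for the tert-butyl member and of 20.4 kcal/mol for the trimethylsilyl member; the trimethylsilyl member's is the lower by 8.1 kcal/mol.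

The barriers move by -0.2 kcal/mol for the tert-butyl member and by -0.7 kcal/mol for the trimethylsilyl member between B3LYP/def2-SVP and B3LYP-D3(BJ)/def2-SVP; taken as the trimethylsilyl member's barrier less the tert-butyl member's, the gap is -7.6 kcal/mol at B3LYP/def2-SVP and -8.1 kcal/mol at B3LYP-D3(BJ)/def2-SVP, a move of 0.5 kcal/mol.

Taking the counted pairs of the class together, 350 pairs of 307 reactions, 0.6 kcal/mol is the median size of a barrier's move and 0.3 kcal/mol that of a gap's; eight of ten gaps move by 0.7 kcal/mol or less; counted over the 221 pairs whose gap is called at B3LYP/def2-SVP: the same order at B3LYP-D3(BJ)/def2-SVP in 211, the other order in none, too close to call in 10; this pair is one of those counted.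

Should a further pair of this class come up, the gap at B3LYP-D3(BJ)/def2-SVP is usually found within 0.7 kcal/mol of the gap at B3LYP/def2-SVP; against a gap's 0.3 kcal/mol, a barrier's own median move is 0.6 kcal/mol: twice as much or more; these numbers are on the change of level alone, not on how true either level is.

With 0.5 kcal/mol, the move of this pair's gap lies within the allowance of 0.7 kcal/mol; the pair's order holds: the trimethylsilyl member has the lower barrier at B3LYP/def2-SVP and at B3LYP-D3(BJ)/def2-SVP.

How often such an estimate holds was counted on some computed cases of the class; for further cases it may hold less often.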